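`CC[C:1](C)=[N+:2]=[N-:9].COC(=O)C[C:6]#[CH:5]`

Five atoms, C1, N2, N9, C5 and C6, make up the ring in which the bonds change in `CC[C:1](C)=[N+:2]=[N-:9].COC(=O)C[C:6]#[CH:5]>>CC[C@@:1]1(C)[N:2]=[N:9][CH:5]=[C:6]1CC(=O)OC`. One reactant is a diazo compound: its chain of three atoms runs from C1 through N2, which carries the positive formal charge, to the terminal N9, which carries the negative one. C1 bears a methyl group and an ethyl group. The other reactant is a terminal alkyne: C5 is the alkyne carbon that bears a hydrogen, and C6, its partner in the triple bond, bears a methylene group carrying the methyl ester group. Two bonds form in the same step: C1-C6 joins the carbon end of the dipole to the substituted alkyne carbon, and N9-C5 joins the nitrogen end to the terminal alkyne carbon. C1-N2 drops to a single bond, and C6-C5 drops to a double bond. The product is a neutral five-membered ring in which C1 now has four neighbours.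

Of this reaction's class 44 reactions are computed by us and summarised on a card (the numbers of one class's reactions, counted together); each is, as drawn, a 1,3-dipolar cycloaddition of a diazo compound to an alkyne; they all pair a diazo compound with a terminal alkyne; for each the path counted is the one that bonds the substituted carbon of the alkyne to the carbon end of the dipole. The setting: electronic energy, ωB97M-V/def2-TZVP//B3LYP-D3(BJ)/def2-SVP, the gas phase; a barrier is measured from the separated molecules. 15.3 kcal/mol is the card's median barrier, and 12.3 kcal/mol to 18.8 kcal/mol holds eight of ten of its barriers. As an estimate for a member left out, the median of the others has a mean absolute error of 2.6 kcal/mol; for 55% of the members it lies within two kcal/mol. Left out in its turn, this reaction is given 15.6 kcal/mol. This reaction's calculated barrier is 11.8 kcal/mol. Held against the range that eight in ten of the card's barriers fill, this barrier lies under its lower end. By 3.8 kcal/mol the estimate is too high: a miss larger than the card's mean error, 2.6 kcal/mol. At the saddle point, C1-C6: between 2.24 Å and 2.34 Å in eight of ten of the card's reactions, 2.27 Å by the card's estimate, 2.32 Å in the calculation; N9-C5: between 2.12 Å and 2.33 Å in eight of ten of the card's reactions, 2.30 Å by the card's estimate, 2.29 Å in the calculation.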